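The forecaster pictured the pyridone as a two-handed shuttle on seeing this reaction: `C[C@@:1](Oc1ccccc1)([N@H+:9]1C[C@H]2CC[C@@H]1[C@H]2c1ccc(Cl)nc1)[O-:8].c1c[nH:6][c:7](cc1)=[O:10]>>C[C@:1]([OH:8])([N:9]1[C@H]2[C@@H](c3cnc(cc3)Cl)[C@@H](C1)CC2)Oc1ccccc1.c1cc[n:6][c:7](c1)[OH:10]`. As drawn, the step is a proton relay via 2-pyridone that turns a zwitterionic tetrahedral adduct into the neutral one. In the substrate, C1 carries a methyl group, a phenoxy group, O8 and N9. O8 bears a formal negative charge, and N9 bears a formal positive charge and H9. In the pyridone, N6 carries H6 and C7 carries O10. In the products, the former H6 sits on O8 and the former H9 sits on O10. Two bonds form, O8-H6 and H9-O10, and two break, N9-H9 and N6-H6.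

The forecaster reasoned that N6 would give H6 to O8 while O10 would take H9 from N9. It judged that the heavy atoms should need little reorganisation. The forecaster thought the charge-separated substrate badly stabilised in the gas phase. It reasoned that the bare alkoxide should be extremely basic. It also reasoned that the ammonium should be acidified by the adjacent carbon bearing two oxygens. Neutralising the charge separation was expected to release a lot of energy, even after paying for what the forecaster mistook for the less favourable tautomer of the shuttle (in the gas phase the free hydroxypyridine is slightly more stable than the pyridone). From that release the forecaster inferred a figure for the free-energy barrier. The forecaster assumed that the alkoxide should be by far the strongest base present. It reasoned that O8 should therefore pull H6 from N6 early. The O8-H6 bond was expected to be almost fully formed at the saddle point. H9 was expected to be in flight, with its bond to O10 stretched.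

The origin of both energies and geometries is OrbMol v2, which is a neural network potential. The measure is gas-phase free energy (low modes treated after Grimme, 1 atm and 298 K), from the minimum on the reactant side; at the reactant end the molecules lie together as a single complex. The computation finds a reaction energy that comes to -6.0 kcal/mol between the minima at either end, where the products stay together as one complex. The step has a 1.0 kcal/mol barrier. The blind forecast of 3.0 kcal/mol for the barrier turned out 2.0 kcal/mol too high. The start is one located arrangement of the partners, in one conformer, which need not be the lowest.

Now the bonds to the two protons. The reactant side has N9-H9 of length 1.05 Å at the reactant end of the path and N6-H6 measuring 1.05 Å at the reactant end of the path. Of the two breaking bonds, N9-H9 at the saddle point, 1.12 Å, is shorter than N6-H6, 1.34 Å. GFN2-xTB yielded the Wiberg bond orders. For these breaking bonds, the saddle point shows a bond order of 0.66 for N9-H9 at the saddle and a bond order of 0.36 for N6-H6. The forming bonds appear in the same structure with a bond order of 0.51 for O8-H6 and a bond order of 0.23 for H9-O10. The carbon-oxygen bonds at O8 and O10 carry a bond order of 1.15 for C1-O8 and a bond order of 1.37 for O10-C7. The product side has O8-H6 at 0.99 Å at the product end of the path and H9-O10 measuring 0.98 Å at the product end. The computed saddle point shows an O8-H6 distance of 1.16 Å in the transition structure, and the forecast of 1.05 Å for O8-H6 came out 0.11 Å too short. The other forming bond appears with H9-O10 measuring 1.44 Å at the saddle. The forecast of 1.35 Å for H9-O10 turned out 0.09 Å too short. The potential approximates ωB97M-V/def2-TZVPD. The energy of the saddle point was lowered by three tenths of a kcal/mol, to match DFT on like steps.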